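Student: How high is the barrier when `C[C@@H:9]([NH2:7])[O:3][CH:6]=O` falls apart into `CC=O` and `NC=O`, and what does the transition state look like?

Tutor: Let us start where a forecaster who saw only the structures started. The forecaster pictured the step as an acyl transfer within the molecule, coupled to a fragmentation. The drawing itself gives the connections. C9 carries both the amino nitrogen N7 and the ester oxygen O3, and O3 is joined to the formyl carbon C6. With labels the reaction is `C[C@H:9]([O:3][CH:6]=O)[NH2:7]>>C[CH:9]=[O:3].O=[CH:6][NH2:7]`. The bond N7-C6 forms. The bond C6-O3 breaks, and so does C9-N7. The reacting atoms C9, O3, C6 and N7 make a ring of four atoms at the transition state.

On the barrier, the forecaster reasoned that a cyclic array of four centres is an awkward arrangement and should cost a great deal of energy. It thought that two things would soften this cost. The amino nitrogen was expected to attack the formyl carbon readily, and the product side was expected to be strongly stabilised by the new amide and the new carbonyl group. The forecaster concluded that the barrier should lie below those of thermal four-centre shifts that lack a nucleophilic partner.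

On the geometry, the forecaster reasoned that attack of nitrogen on the formyl carbon would lead the motion, so that the new bond to C6 should already be quite developed at the saddle point. The bond from C9 to nitrogen was expected to be clearly stretched there. The forecaster judged that bond making and bond breaking would each stand near the middle of their course, so that the transition state should be central.

Now to the calculation, beginning with the geometry. In the optimised saddle point we find N7-C6 measuring 1.57 Å at the transition state, on its way to N7-C6 measuring 1.36 Å at the product end of the path. For this distance, the blind forecast of 1.75 Å for N7-C6 at the transition state came out 0.18 Å too long. The bond from nitrogen to the hemiaminal carbon starts as C9-N7 measuring 1.43 Å at the reactant end of the path, and the saddle point has C9-N7 measuring 1.68 Å at the transition state. The forecast of 1.95 Å for C9-N7 came out 0.27 Å too long. The ester bond completes the set, going from C6-O3 measuring 1.33 Å at the reactant end of the path to C6-O3 measuring 1.98 Å at the transition state.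

Lengths alone do not tell how far each bond has come, and for that we need a convention: by bond order is meant the Wiberg bond order in the IAO basis, by charge the IAO charge, at B3LYP-D3(BJ)/def2-SVP. Counted this way, N7-C6 stands at 63% of its change in bond order at the transition state, while C6-O3 stands at 75% of its change in bond order. For the remaining bond, C9-N7 stands at 38% of its change in bond order. By this measure the guess that attack of nitrogen would lead does not hold, since C6-O3 is further along than N7-C6 at the transition state. As for the course of events, along the path the bonds change in one stage, and along the path C9-N7 lags behind C6-O3. Over the whole set, on average the three forming and breaking bonds stand at 58% of their change in bond order at the transition state. On where the saddle point lies between the two ends: the blind forecast that the transition state would be central holds: this is a central transition state.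

Your question about the height is what remains, and it needs one more convention: the level is M06-2X/def2-TZVP//B3LYP-D3(BJ)/def2-SVP in the gas phase and the energies are given in electronic energy, unless something else is named; a barrier is counted from the minimum at the reactant end of the path. The two ends of the path are separated by a reaction energy in electronic energy between the minima at the two ends of the path at M06-2X/def2-TZVP//B3LYP-D3(BJ)/def2-SVP in the gas phase that comes to 6.7 kcal/mol. The climb from the reactant minimum to the ring of four atoms comes out as a 48.7 kcal/mol barrier in electronic energy above the minimum at the reactant end of the path at M06-2X/def2-TZVP//B3LYP-D3(BJ)/def2-SVP in the gas phase. Set beside that number, the blind forecast of 39.0 kcal/mol for the barrier in electronic energy above the minimum at the reactant end of the path at M06-2X/def2-TZVP//B3LYP-D3(BJ)/def2-SVP in the gas phase came out 9.7 kcal/mol too low.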